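In `CC(=O)[CH:9]=[N+:7]=[N-:6].CS(=O)(=O)[C:8]#[N:4]>>CC(=O)[C@H:9]1[N:7]=[N:6][N:4]=[C:8]1S(C)(=O)=O` C9-C8 and N6-N4 have to be made, while every bond already present stays between the same atoms. The step drawn here, read from left to right, is a 1,3-dipolar cycloaddition of a diazo compound to a nitrile.

Left-hand molecule: a methyl ketone whose carbonyl carbon is attached to C9. C9 carries one hydrogen and a double bond to N7, and N7 has a double bond to N6. That chain of C9, N7 and N6 is the diazo unit, with a formal positive charge on N7 and a formal negative charge on N6. Right-hand molecule: a nitrile, with C8 triply bonded to N4. C8 has one other neighbour, the sulfur of a methylsulfonyl group, and that sulfur also holds two oxygens and a methyl.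

The new connections run carbon to carbon and nitrogen to nitrogen: C9 bonds to the nitrile carbon C8, and the outer diazo nitrogen N6 bonds to the nitrile nitrogen N4. N7 gets no new partner and stays between C9 and N6. The acetyl group and the sulfonyl group take part in none of the bond changes. As drawn, C9-N7 drops to a single bond and C8-N4 drops from a triple to a double bond. N7 and N6 are joined by a double bond on both sides of the arrow, as drawn. At the saddle point the reacting atoms form a ring of five atoms, and the acetyl carbonyl group is s-cis to the reacting C9-N7 double bond.

The product has a new five-membered ring, closed by the two new bonds. C9 now bears its hydrogen, the acetyl group, N7 and C8, and is drawn as a stereocentre. The formal charges on N7 and N6 are gone.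

Gas phase, electronic energies, barriers from the separated molecules; the geometries come from B3LYP-D3(BJ)/def2-SVP. The barrier of this step: 12.9 kcal/mol at M06-2X/def2-TZVP; 12.0 kcal/mol at ωB97M-V/def2-TZVP; the move, -0.9 kcal/mol. That move has a median of -1.8 kcal/mol in its class (47 steps computed alike) and runs from -2.9 kcal/mol to -1.0 kcal/mol in eight of ten: this step lies over the upper end of that span. In eight of ten or more of these steps the class's median, added to the barrier at M06-2X/def2-TZVP, gave the barrier at ωB97M-V/def2-TZVP to within 1.1 kcal/mol: on a next step of the class computed alike allow for that much. This step's own sum, 11.1 kcal/mol, misses its barrier at ωB97M-V/def2-TZVP by 0.9 kcal/mol: within the allowance; the allowance is the longer of the span's two sides, so a step beyond the span's nearer end can still lie within the allowance; without the median added the miss is 0.9 kcal/mol; this step is itself among the 47 steps counted.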